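Which bonds have to be made and which have to be broken in `CC(=O)OC[C:7](=[O:9])[Si:4](C)(C)C>>CC(=O)OC[C:7][O:9][Si:4](C)(C)C`?

Si4-O9 is the bond to be made, and Si4-C7 is the bond to be broken. The step drawn here, read from left to right, is a 1,2-shift of silicon from carbon to oxygen in an acylsilane.

Take the left side of the arrow. The reactant has a carbonyl group at its centre, with C7 joined to O9 by a double bond. Beyond that oxygen, C7 carries two neighbours: Si4 and a methylene carbon. Si4 bears three methyl groups, and its fourth bond runs to C7. The methylene carbon bears an acetoxy group, joined through the ester oxygen. O9 has C7 as its one neighbour.

Now the right side. The product has the same atoms as the reactant, with a different connection. Si4 passes from C7 to O9, and C7-O9 drops to a single bond. O9 has two neighbours, C7 and Si4, and it links them as an ether oxygen does. Si4 has O9 as its fourth neighbour, beside the three methyl groups. C7 is drawn with just two bonds, one to the methylene carbon and one to O9, and with zero formal charge. A neutral carbon with two bonds is a carbene carbon, and the product is a carbene bearing a silyloxy group.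

Reaction energies are differences between the reactant and the product, each at its lowest located minimum; the energies are electronic, in the gas phase; only the level of the energy changes: the geometries are those of B3LYP-D3(BJ)/def2-SVP. This step's reaction energy is 29.7 kcal/mol at B3LYP-D3(BJ)/def2-SVP and 26.1 kcal/mol at B3LYP-D3(BJ)/def2-TZVP, a shift of -3.6 kcal/mol. In this class, with 105 steps counted, the median shift is -3.7 kcal/mol, with eight of ten between -4.2 kcal/mol and -3.3 kcal/mol; this step, one of those counted, lies inside that span. For a further step in this class, the reaction energy at B3LYP-D3(BJ)/def2-TZVP is estimated as the one at B3LYP-D3(BJ)/def2-SVP less 3.7 kcal/mol, with a margin of 0.5 kcal/mol, that span's farthest reach from its median; the margin is on the shift between the two levels alone, not on how accurate either level is. On this step: 29.7 kcal/mol less 3.7 kcal/mol gives 26.0 kcal/mol; the value computed at B3LYP-D3(BJ)/def2-TZVP is 26.1 kcal/mol; 0.1 kcal/mol apart, inside the margin.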